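`CC(C)[C:6]1=[C:4](Cl)[C:5](=[O:9])[C:8](=[O:1])[O:2]1>>CC(C)[C:6]([C:4](Cl)=[C:5]=[O:9])=[O:2].[C-:8]#[O+:1]`

`FC(F)[C:6]1=[C:4](Cl)[C:5](=[O:9])[C:8](=[O:1])[O:2]1>>[O+:1]#[C-:8].FC(F)[C:6](=[O:2])[C:4](Cl)=[C:5]=[O:9]`

As drawn, from left to right, either reaction is a loss of carbon monoxide from a furan-2,3-dione to an alpha-oxoketene.

One change separates the two structures: the isopropyl member carries an isopropyl group on C6, and the difluoromethyl member carries a difluoromethyl group on that atom. The rest of the drawing is shared by both. Each reactant is a five-membered ring of one oxygen and four carbons. Going round from the ring oxygen: O2, C6, C4, C5, C8, and C8 is bonded back to O2. C4 holds a chlorine and has a double bond to C6. C5 is a ketone carbon with O9, and C8 is a carbonyl carbon with O1.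

Two bonds break, O2-C8 and C8-C5, and none forms. The varied group sits on an atom that is an end of neither broken bond: C6 is next to O2, one end of O2-C8. C8 leaves with O1 as carbon monoxide, and C8-O1 rises to a triple bond. The remaining atoms form an open chain: O2-C6 rises to a double bond, C4-C6 drops to a single bond and C5-C4 rises to a double bond. That chain is the alpha-oxoketene: C6 is now a ketone carbon bearing the varied group, and C4 keeps its chlorine and is double-bonded to C5, which is double-bonded to O9.

All barriers here are electronic energies from one level, B3LYP-D3(BJ)/def2-SVP; no lower barrier is named where the two lie within 1.0 kcal/mol; each structure is the one optimised in the gas phase, with the solvent model added by a single-point calculation; a barrier means, for both members, the height above the reactant at its lowest located minimum.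

The isopropyl member comes to a barrier of 30.7 kcal/mol in the gas phase, the difluoromethyl member to one of 28.6 kcal/mol; the difluoromethyl member's is the lower by 2.1 kcal/mol.

In a conductor-like polarizable continuum model of toluene, the isopropyl member has a barrier of 32.6 kcal/mol and the difluoromethyl member one of 30.1 kcal/mol; the difluoromethyl member's is the lower by 2.5 kcal/mol.

From the gas phase to the conductor-like model of toluene the isopropyl member's barrier moves by +1.9 kcal/mol and the difluoromethyl member's by +1.5 kcal/mol; taken as the difluoromethyl member's barrier less the isopropyl member's, the gap is -2.1 kcal/mol in the gas phase and -2.5 kcal/mol in the conductor-like model of toluene, a move of 0.4 kcal/mol.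

With 345 pairs of 238 reactions of this class counted, the same change of medium moves a barrier by 1.6 kcal/mol in the median and a pair's gap by 0.2 kcal/mol, sizes without sign; eight of ten gaps move by 0.5 kcal/mol or less; 196 of the pairs have a gap that is called in the gas phase: in the conductor-like model of toluene the order is kept in 185 of these, turned round in none and too close to call in 11; this pair is one of those counted.

Turning to a further pair of the class, the estimate of the gap in the conductor-like model of toluene is the gap in the gas phase, to within 0.5 kcal/mol in eight cases of ten; a barrier by itself moves by 1.6 kcal/mol in the median, at least twice as far as a gap (0.2 kcal/mol); the 0.5 kcal/mol comes from the spread of the gaps' moves and says nothing of the error of the continuum model.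

This pair's gap moves by 0.4 kcal/mol, within the allowance of 0.5 kcal/mol; the order of the two holds, with the difluoromethyl member the lower in the gas phase as in the conductor-like model of toluene.

How often such an estimate holds was counted on some computed cases of the class; for further cases it may hold less often.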